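Look at the two amine oxides on the board, `CC(C)C[CH2:3][CH2:1][N+:7](C)(C)[O-:8]` and `CC(=O)N(C)[CH2:3][CH2:1][N+:7](C)(C)[O-:8]`. Which atoms take part? N7 carries two methyl groups and O8, and it sits on C1. Next to C1 stands C3, which holds H3 and the group that varies. You can read the bond changes straight off the drawing: H3-O8 forms, H3-C3 and C1-N7 break, and C3-C1 rises to a double bond.

What has been changed? In one member C3 bears an isobutyl group, and in the other it bears an acetyl(methyl)amino group, attached through its nitrogen. The change therefore sits directly on an atom that loses a bond.

What would you expect from these structures alone? The forecaster reasoned that negative charge would build up at C3 in the transition state. It thought that the electronegative amide nitrogen would stabilize that charge, and that conjugation would stabilize the new double bond. The forecaster expected the isobutyl group to give the alkene only weak help and slightly to disfavor that charge. The forecaster concluded that the acetyl(methyl)amino member would have the lower barrier, and it guessed a figure for the gap.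

The level is ωB97M-V/def2-TZVP//B3LYP-D3(BJ)/def2-SVP in the gas phase and the energies are given in electronic energy, unless something else is named; a barrier is counted from the reactant at its lowest located minimum. Start with the placing of the two members. The blind forecast that the acetyl(methyl)amino member would have the lower barrier does not hold: the barrier in electronic energy above the reactant at its lowest located minimum at ωB97M-V/def2-TZVP//B3LYP-D3(BJ)/def2-SVP in the gas phase for the isobutyl member, 28.8 kcal/mol, is lower than that for the acetyl(methyl)amino member, 30.0 kcal/mol. The blind forecast of 2.5 kcal/mol for the gap by which the acetyl(methyl)amino member would lie below the other, both barriers taken in electronic energy above the reactant at its lowest located minimum at ωB97M-V/def2-TZVP//B3LYP-D3(BJ)/def2-SVP in the gas phase, came out 3.7 kcal/mol too large. Going from the isobutyl group to the acetyl(methyl)amino group on C3, the barrier in electronic energy above the reactant at its lowest located minimum at ωB97M-V/def2-TZVP//B3LYP-D3(BJ)/def2-SVP in the gas phase of the acetyl(methyl)amino member lies 1.2 kcal/mol above that of the isobutyl member. The same pair can also be read from the geometry optimisations themselves: the barrier in electronic energy above the reactant at its lowest located minimum at B3LYP-D3(BJ)/def2-SVP in the gas phase for the isobutyl member, 18.9 kcal/mol, is lower than that for the acetyl(methyl)amino member, 22.4 kcal/mol.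

Now look at each transition state, bond by bond. By bond order is meant the Wiberg bond order in the IAO basis, at B3LYP-D3(BJ)/def2-SVP. The transition state is central in both members, and the two members are about the same in the mean share of their change in bond order that the three forming and breaking bonds have made and the synchronicity, all at the transition state.

Where did the change go in? It went in on C3, and the bond to ask about there is H3-C3. H3-C3 at the transition state of the isobutyl member, 1.36 Å, is shorter than that bond at the transition state of the acetyl(methyl)amino member, 1.40 Å. And what about the receiving end of that hydrogen? H3-O8 at the transition state of the isobutyl member, 1.26 Å, is longer than that bond at the transition state of the acetyl(methyl)amino member, 1.22 Å. Weigh the two bonds to H3 against each other: at the transition state of the isobutyl member, H3-C3 and H3-O8 are about equally far along, and at the transition state of the acetyl(methyl)amino member, H3-C3 and H3-O8 are about equally far along.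

Where does the step end? The reaction energy in electronic energy between the separate, relaxed molecules of the two sides at ωB97M-V/def2-TZVP//B3LYP-D3(BJ)/def2-SVP in the gas phase for the acetyl(methyl)amino member, 5.3 kcal/mol, is lower than that for the isobutyl member, 6.4 kcal/mol.

That leaves C1-N7, the bond to the departing nitrogen. C1-N7 at the transition state of the acetyl(methyl)amino member, 1.99 Å, is shorter than that bond at the transition state of the isobutyl member, 2.07 Å. Set against H3-C3, C1-N7 and H3-C3 are about equally far along at the transition state of the isobutyl member.

Does the C1-N7 distance go along with the barrier here?

In this pair the lower barrier in electronic energy above the reactant at its lowest located minimum at ωB97M-V/def2-TZVP//B3LYP-D3(BJ)/def2-SVP in the gas phase goes with the longer C1-N7 distance at the transition state.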